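Two bonds have to be made in `[N-:6]=[N+:9]=[O:4].CC(=O)C1=CC(=O)[CH:3]=[CH:2]C1=O>>CC(=O)C1=CC(=O)[C@H:3]2[N:6]=[N:9][O:4][C@H:2]2C1=O`: O4-C2 and N6-C3, and none has to be broken outright. As drawn, from left to right, this step is a 1,3-dipolar cycloaddition of nitrous oxide to an alkene.

The left side holds two molecules. Nitrous oxide is a chain of three atoms, with N6 at one end, N9 in the middle and O4 at the other end; double bonds join its neighbours, N6 bears a formal negative charge and N9 a formal positive one. Its partner is an acetyl-substituted benzoquinone, a six-membered carbon ring with two ring ketone groups and two carbon-carbon double bonds. One of these double bonds bears the acetyl group on one of its carbons. The other is C2-C3, and each of C2 and C3 bears one hydrogen and is bonded to a ring ketone carbon.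

The right side holds a single molecule, in which a five-membered ring of C2, C3, N6, N9 and O4 is fused to the six-membered ring along C2-C3. O4-N9 drops to a single bond, and C2-C3 drops to a single bond. N6 and N9 carry no formal charge on this side. C2 and C3 are stereocentres, each drawn with a defined configuration.

A reaction energy is the difference between the separate, relaxed molecules of the two sides; the comparison is of electronic energies in the gas phase; one set of geometries, optimised at B3LYP-D3(BJ)/def2-SVP, serves both levels.

This step's reaction energy reads 4.8 kcal/mol at B3LYP-D3(BJ)/def2-SVP and -1.5 kcal/mol at ωB97M-V/def2-TZVP; that is a shift of -6.3 kcal/mol; the reaction energy's sign turns between the two levels.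

Within the class, over 152 counted steps, the shift has its median at -5.0 kcal/mol; -6.2 kcal/mol to -3.9 kcal/mol holds eight of ten; this step, one of those counted, lies under that span.

With a further step of this class in hand, the reaction energy at ωB97M-V/def2-TZVP is estimated as the one at B3LYP-D3(BJ)/def2-SVP less 5.0 kcal/mol, usually to within 1.2 kcal/mol, that span's farthest reach from its median; it is the shift's spread that the margin measures: how near either level comes to the true value is another matter.

Worked on this step, 4.8 kcal/mol less 5.0 kcal/mol makes -0.2 kcal/mol; at ωB97M-V/def2-TZVP the calculation gives -1.5 kcal/mol; the difference, 1.3 kcal/mol, is outside the margin.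

How often such an estimate holds was counted on some computed cases of the class; for further cases it may hold less often.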